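`c1ccc(O[C@@H:2]2[CH:7]=[CH:6][CH2:3]2)cc1`

The bonds to keep an eye on are C2-C3, C2-C7, C6-C3 and C7-C6, and all four sit in this reaction as drawn: `c1ccc(O[C@@H:2]2[CH:7]=[CH:6][CH2:3]2)cc1>>c1ccc(O/[CH:2]=[CH:7]/[CH:6]=[CH2:3])cc1`. As drawn, from left to right, this step is an electrocyclic ring opening of a cyclobutene.

On the left stands a cyclobutene, a four-carbon ring with one double bond, and a phenoxy group hangs on that ring. On the right stands an open chain of four carbons, a butadiene, with the same phenoxy group on one end. Nothing is added and nothing leaves: the two structures are isomers, so all the work is a reshuffling of bonds among the same atoms.

Walk round the ring by its labels. C2 carries the oxygen of the phenoxy group and one hydrogen. C7 is bonded to C2 and carries one hydrogen. C6 is joined to C7 by the ring double bond and also carries one hydrogen. C3 is a methylene carbon with two hydrogens, bonded to C6 and to C2.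

Now the changes. C2-C3 breaks, which opens the ring. C7-C6 drops to a single bond. C2-C7 rises to a double bond. C6-C3 rises to a double bond. The product reads along its chain as C2, C7, C6, C3: the oxygen on C2, a double bond to C7, a single bond on to C6, and a double bond out to C3, a terminal methylene. The hydrogens stay where they were, one each on C2, C7 and C6, two on C3.

The reacting atoms bear one group. The phenoxy group sits on C2, at one end of the breaking bond, and C3 at the other end carries hydrogens alone. C7 and C6 carry hydrogen and nothing else. The phenyl ring is unsubstituted and stands one oxygen away from C2. The carbon-oxygen bond at C2 is drawn single on both sides.

In the reactant C2 is a stereocentre, drawn with a defined configuration, its four different groups being hydrogen, the phenoxy oxygen, C7 and C3. In the product C2 is a doubly bonded carbon and that stereocentre is gone. The double bond C2-C7 of the product is drawn trans, the phenoxy oxygen and C6 lying across it from each other.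

What remains to ask is where along the path the saddle point lies, and where this step stands among its like.

Counted from the minimum at the reactant end of the path, the energies are electronic, at B3LYP-D3(BJ)/def2-SVP in the gas phase; how far a bond has come is measured by the share made of its change in Wiberg bond order from end to end of the path. 24.7 kcal/mol up to the saddle point, -12.5 kcal/mol from end to end of the path. At the saddle point C2-C3 measures 2.13 Å (bond order 0.56). The 210 steps of its class, computed alike, have a median of 45% for how far the breaking bond has come at the saddle point, and eight of ten lie between 41% and 49%; here it is 46%: this step lies inside that span. Up to a reaction energy of -9.5 kcal/mol, their median, these steps make up the more downhill half, with saddle points at a median of 46%; the other half at 43%: in this class the two halves do not part clearly; this step is of the more downhill half. Beside two other classes computed alike, from the most downhill on, each with its median reaction energy and the median of how far the bonds have come at its saddle points: a Diels-Alder reaction with an alkyne as the dienophile, 78 steps: -54.9 kcal/mol, 29%; a hetero-Diels-Alder reaction of a heterodiene with an alkene, 165 steps: -29.0 kcal/mol, 35%; this step's class, 210 steps: -9.5 kcal/mol, 45%.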